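`N#Cc1cccc([C:4]#[N+:7][CH-:1][C:3](C#N)=[CH2:9])c1`

C4-C9 is the one bond I have to make, and no bond has to break outright: `N#Cc1cccc([C:4]#[N+:7][CH-:1][C:3](C#N)=[CH2:9])c1>>N#Cc1cccc([C:4]2=[N:7][CH:1]=[C:3](C#N)[CH2:9]2)c1`. I start on the left side. N7 carries the plus charge. C1 carries the minus charge and one hydrogen. N7 has a triple bond to C4 and a single bond to C1. C4 also bears a benzene ring, and that ring has a cyano group of its own. C1 is joined to C3. C3 holds a second cyano group and a double bond to C9, a methylene end. So the atoms run in a chain: C4, N7, C1, C3, C9. C4 and C9 are the two ends of that chain, so making C4-C9 closes a ring.

Now the right side. The new ring has five members. The molecule carries no formal charge. C3-C9 drops to a single bond. C1-C3 rises to a double bond. C4-N7 drops to a double bond. The plus and minus charges are gone from N7 and C1. C1 keeps its hydrogen, and C9 keeps both of its hydrogens, so no hydrogen moves. I commit to that reading of the drawing.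

The step drawn here, read from left to right, is a 1,5-electrocyclisation of a C-vinyl nitrile ylide.

The structures take me this far. The height of the climb and the place of its top are still open. From here I go to the calculation. I fix my terms. By bond order is meant the Wiberg bond order in the IAO basis. Unless the sentence names something else, read every energy as electronic energy at B3LYP-D3(BJ)/def2-SVP in the gas phase and every barrier as measured from the minimum at the reactant end of the path.

The path runs in one stage. I follow it from the reactant end and keep my eye on C4-C9. Once 25% of the stretch of the path in which the bonds change lies behind, the electronic energy at B3LYP-D3(BJ)/def2-SVP in the gas phase has come to 10.7 kcal/mol above the minimum at the reactant end of the path; C4-C9 measures 2.51 Å (bond order 0.28).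

Where does the transition state lie? The transition state is reached at 29% of the stretch of the path in which the bonds change.

How high is that barrier? The calculation finds a barrier that comes to 10.8 kcal/mol in electronic energy above the minimum at the reactant end of the path at B3LYP-D3(BJ)/def2-SVP in the gas phase. Beside it stands a barrier that comes to 8.9 kcal/mol in electronic energy above the minimum at the reactant end of the path at ωB97M-V/def2-TZVP//B3LYP-D3(BJ)/def2-SVP in the gas phase.

How far has the forming bond come at the transition state? Early or late is judged here by the bond order: the forming bond has come 24% of its way at the transition state (early under 40%, late over 60%), which makes it early; the place on the way, in per cent of the stretch, is a second measure.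

Where on the stretch is C4-C9 half changed? C4-C9 is half changed at 48% of the stretch of the path in which the bonds change.

I turn to C4-C9 once more. Once 97% of the stretch of the path in which the bonds change lies behind, the electronic energy at B3LYP-D3(BJ)/def2-SVP in the gas phase has come to 29.3 kcal/mol below the minimum at the reactant end of the path; C4-C9 measures 1.67 Å (bond order 0.96). The point at 97% of that stretch is not the path's end: its energy stands 17.5 kcal/mol above the minimum at the product end of the path. The step comes out with a -46.8 kcal/mol reaction energy in electronic energy between the minima at the two ends of the path at B3LYP-D3(BJ)/def2-SVP in the gas phase.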